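I start from the drawing. `c1ccc([C:8](=[O:1])[N-:9][N+:6]#[C:4]c2ncco2)cc1>>c1ccc(-[c:8]2[o:1][c:4](-c3ncco3)[n:6][n:9]2)cc1` On the left I read an open chain of five atoms: O1, C8, N9, N6, C4. C8 carries a phenyl ring and is doubly bonded to O1. C8 is also bonded to N9, and N9 bears the negative charge. N9 is joined to N6, and N6 bears the positive charge. N6 has a triple bond to C4. C4 carries a second ring. That second ring has five atoms, with one oxygen and one nitrogen among them.

On the right, the two ends of the chain are bonded to each other. One bond forms: C4-O1. The new ring has five atoms: one oxygen, two nitrogens and two carbons. The phenyl ring still stands on C8. The second ring still stands on C4. No hydrogen moves. The formal charges on N9 and N6 are gone from the drawing.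

I check the other bonds of the chain. C8-O1 is drawn double on the left and single in the ring. N9-C8 is drawn single on the left and double in the ring. C4-N6 is drawn triple on the left and double in the ring.

The step drawn here, read from left to right, is a ring closure of an N-acyl nitrile imine to a 1,3,4-oxadiazole.

Now I fix my terms. For the bonds, the bond orders are of Wiberg's kind, in the IAO basis and the charges are IAO charges. For the energies, barriers are counted from the minimum at the reactant end of the path; unless something else is named they are given in electronic energy, in the gas phase, at B3LYP-D3(BJ)/def2-SVP.

Where does the transition state lie? The transition state comes at 33% of the stretch of the path in which the bonds change. And how far has the bond change come there? Judged by how far the bond change has come at the transition state, 17% (under 40% early, over 60% late), the transition state is early; the per cent of the stretch says where it lies on the way, which is another measure.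

How high is the barrier? The calculation gives a barrier in electronic energy above the minimum at the reactant end of the path at B3LYP-D3(BJ)/def2-SVP in the gas phase that comes to 7.4 kcal/mol. Right beside it stands a barrier in electronic energy above the minimum at the reactant end of the path at ωB97M-V/def2-TZVP//B3LYP-D3(BJ)/def2-SVP in the gas phase that comes to 5.1 kcal/mol. The path has a single stage.

I commit to the path now and watch the new bond. My atoms are O1 and C4. 33% into the stretch of the path in which the bonds change, the electronic energy at B3LYP-D3(BJ)/def2-SVP in the gas phase stands at 7.4 kcal/mol above the minimum at the reactant end of the path; C4-O1 is 2.28 Å long (bond order 0.22).

Where does C4-O1 reach its midpoint? C4-O1 reaches half of its change at 65% of the stretch of the path in which the bonds change.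

I stay with C4-O1 for one more look. 97% into the stretch of the path in which the bonds change, the electronic energy at B3LYP-D3(BJ)/def2-SVP in the gas phase stands at 17.5 kcal/mol below the minimum at the reactant end of the path; C4-O1 is 1.46 Å long (bond order 0.99). At 97% of that stretch the path is not yet at its end: the energy there lies 14.3 kcal/mol above the minimum at the product end of the path. For the whole step I have a reaction energy in electronic energy between the minima at the two ends of the path at B3LYP-D3(BJ)/def2-SVP in the gas phase that comes to -31.8 kcal/mol. This step's reaction energy is better taken from ωB97M-V/def2-TZVP, which on the same geometries gives -42.4 kcal/mol.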